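At the reactant end of the path stand two separate molecules, and the step as drawn runs `CC[C:9]#[N+:4][S-:1].COC(=O)[C:3](C1CC1)=[O:8]>>CC[C:9]1=[N:4][S:1][O:8][C@:3]1(C(=O)OC)C1CC1`. In `CC[C:9]#[N+:4][S-:1]`, C9 carries an ethyl group and is triple-bonded to N4; N4 bears a formal positive charge and is joined to S1, which bears a formal negative charge. In `COC(=O)[C:3](C1CC1)=[O:8]`, C3 carries a three-membered carbon ring and a methyl ester group and is double-bonded to O8. At this end C9 and C3 belong to different molecules, as do S1 and O8.

The step drawn here, read from left to right, is a 1,3-dipolar cycloaddition of a nitrile sulfide to a carbonyl group. This way round is one of two ways in which these two partners could add; calculation alone does not settle which way such partners take in an experiment.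

The right-hand side is `CC[C:9]1=[N:4][S:1][O:8][C@:3]1(C(=O)OC)C1CC1`. Two bonds form, C9-C3 and S1-O8. The atoms C9, N4, S1, O8 and C3 make up one ring there, and no formal charge remains. C3-O8 drops to a single bond. C9-N4 is drawn triple on the left and double on the right. C3 keeps its ester group and its three-membered ring, and C9 keeps its ethyl group.

Energies and bond orders come in next. For the energies, here the level is B3LYP-D3(BJ)/def2-SVP in the gas phase, energies are told in electronic energy and a barrier is measured from the complex of the two partners, save where something else is named. For the bonds, the bond orders are of Wiberg's kind, in the IAO basis. Look now at the pair C9 and C3 and the pair S1 and O8. How far apart does each pair stand partway up the climb? 51% into the stretch of the path in which the bonds change, the electronic energy at B3LYP-D3(BJ)/def2-SVP in the gas phase stands at 20.6 kcal/mol above the complex of the two partners; C9-C3 is 2.02 Å long (bond order 0.38), S1-O8 is 2.37 Å long (0.29).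

The atoms to watch are the same four, at the top of the climb. Where on the path does the transition state lie? The transition state comes at 54% of the stretch of the path in which the bonds change. Judged by how far the bond changes have come at the transition state, 43% on average (under 40% early, over 60% late), the transition state is central; the per cent of the stretch says where it lies on the way, which is another measure.

How high does that transition state stand? The calculation gives a barrier of 20.8 kcal/mol above the complex of the two partners, in electronic energy at B3LYP-D3(BJ)/def2-SVP in the gas phase. Beside it stands a barrier of 22.6 kcal/mol above the complex of the two partners, in electronic energy at ωB97M-V/def2-TZVP//B3LYP-D3(BJ)/def2-SVP in the gas phase. Its shape is s-trans: the non-reacting carbonyl group on C3 has its oxygen on the side of its bond to C3 away from the double bond C3-O8. The path runs in one stage.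

Back to C9-C3 and S1-O8, now on the way down from the transition state. How long are the two bonds there, and what are their bond orders? 98% into the stretch of the path in which the bonds change, the electronic energy at B3LYP-D3(BJ)/def2-SVP in the gas phase stands at 3.6 kcal/mol above the complex of the two partners; C9-C3 is 1.57 Å long (bond order 0.90), S1-O8 is 1.90 Å long (0.75).

From the point at 98% of that stretch the energy has 5.7 kcal/mol yet to fall to the minimum at the product end of the path. The calculation finds a reaction energy that comes to -2.1 kcal/mol between the minima at the two ends of the path, in electronic energy at B3LYP-D3(BJ)/def2-SVP in the gas phase. This step's reaction energy is better taken from ωB97M-V/def2-TZVP, which on the same geometries gives -14.6 kcal/mol.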